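The reactant `CC1=C(OC(F)(F)F)N(C)C(=O)C1=O` is a five-membered ring of one nitrogen and four carbon atoms. The labelled step is `C[C:8]1=[C:9](OC(F)(F)F)[N:1](C)[C:5](=[O:7])[C:4]1=O>>C[C:8](/[C:9](OC(F)(F)F)=[N:1]/C)=[C:4]=O.[C-:5]#[O+:7]`. Going round the ring from the nitrogen, N1 carries a methyl group and is bonded to C9 and to C5. C9 carries a trifluoromethoxy group through its oxygen, and a double bond joins it to C8, which carries the second methyl group. C4 closes the ring between C8 and C5. Both C4 and C5 are carbonyl carbons: C4 holds an unlabelled oxygen and C5 holds O7. The two carbonyl groups stand side by side, and C5 lies between the nitrogen and C4.

On the right of the arrow stand two molecules. One is `[C-:5]#[O+:7]`, carbon monoxide, made of C5 and O7 alone. The other is the open chain `C/[N:1]=[C:9](\OC(F)(F)F)[C:8](C)=[C:4]=O`. C5 has to part from both of its ring neighbours: N1-C5 breaks and C5-C4 breaks. These two bonds are the ones lost, no pair of atoms gains a new connection, and the ring is gone. Four other bonds keep their atoms and change in order. C5-O7 rises to a triple bond, drawn with a formal negative charge on C5 and a formal positive charge on O7. In the chain, N1-C9 rises to a double bond, C8-C9 drops to a single bond and C4-C8 rises to a double bond. C4 now carries two double bonds, one to C8 and one to its oxygen: the chain ends in a ketene. The two methyl groups and the trifluoromethoxy group stay on their atoms, and no hydrogen moves.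

How high is the saddle point that separates this ring from the two fragments? Each number in a solvent rests on single points at the gas-phase geometries, in electronic energy at B3LYP-D3(BJ)/def2-SVP, and is set against the gas phase; the barrier is counted from the minimum at the reactant end of the path; up to 0.5 kcal/mol counts as about the same. For this loss of carbon monoxide, the calculation gives a barrier of 43.6 kcal/mol in the gas phase. For acetonitrile, the conductor-like model raises the barrier by 4.5 kcal/mol; SMD raises it by 6.0 kcal/mol. For toluene, the conductor-like model raises the barrier by 2.5 kcal/mol; SMD raises it by 4.1 kcal/mol. Of the two solvents in the conductor-like model, acetonitrile gives the higher barrier, by 2.0 kcal/mol. Charges are IAO charges. The labelled atoms are the ring atoms N1, C4, C5, C8 and C9 and the carbonyl oxygen O7 on C5; at them N1-C5 and C5-C4 break, N1-C9 and C4-C8 rise to double bonds, C5-O7 rises to a triple bond and C8-C9 drops to a single bond. Signs aside, the labelled atoms bear about as much charge at the transition state as at the reactant end of the path. In every 100 steps computed alike whose labelled atoms bear about as much charge, signs aside, at the transition state, acetonitrile in the conductor-like model lowers the barrier in 51, raises it in 16 and leaves it about the same in 33: this step belongs to the 16 with the higher barrier; in SMD acetonitrile raises this step's barrier.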